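Notes to self, cycloaddition of `[CH:5]#[N+:7][CH2-:1]` with `C/[CH:3]=[CH:9]/SC`. Bonds to keep an eye on: C5-C9 forms and C1-C3 forms. As drawn, C9-C3 drops to a single bond and C5-N7 drops from a triple to a double bond. With the two new bonds in place, C5, N7, C1, C3 and C9 are joined in a ring, and the product `CS[C@H:9]1[CH:5]=[N:7][CH2:1][C@@H:3]1C` is a five-membered ring as drawn. The methylthio group stands on C9 and the methyl group on C3. C5 and C1 are the two carbon ends of the first molecule, with N7 between them. Nothing is cut loose: every atom of both starting molecules ends up in the product. Full labelled equation for later: `[CH:5]#[N+:7][CH2-:1].CS/[CH:9]=[CH:3]/C>>CS[C@H:9]1[CH:5]=[N:7][CH2:1][C@@H:3]1C`.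

The saddle point and the minima on both sides were optimised at B3LYP-D3(BJ)/def2-SVP, and every other level is a single point on those structures. Questions I want answered: how high is the barrier at the geometry's own level? What does going to each of the other three levels do to that number, and which way? What does each level say about the reaction energy?

Convention for everything below: energies are given in electronic energy at B3LYP-D3(BJ)/def2-SVP in the gas phase, unless something else is named, and a barrier is counted from the separated molecules.

Shifts before absolute values. Keeping the functional's name and swapping the basis set: set against B3LYP-D3(BJ)/def2-SVP, B3LYP-D3(BJ)/6-31G(d)//B3LYP-D3(BJ)/def2-SVP lowers the barrier, counted from the separated molecules, by 1.6 kcal/mol, both in electronic energy in the gas phase. Next level in my order: set against B3LYP-D3(BJ)/def2-SVP, M06-2X/def2-TZVP//B3LYP-D3(BJ)/def2-SVP raises the barrier, counted from the separated molecules, by 3.0 kcal/mol, both in electronic energy in the gas phase. And the remaining one: set against B3LYP-D3(BJ)/def2-SVP, ωB97X-D/6-311+G(d,p)//B3LYP-D3(BJ)/def2-SVP raises the barrier, counted from the separated molecules, by 2.4 kcal/mol, both in electronic energy in the gas phase.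

Now the barriers themselves, same order of levels. For this saddle point, the barrier in electronic energy above the separated molecules in the gas phase, always with the saddle point and the minima on both sides as optimised at B3LYP-D3(BJ)/def2-SVP, comes to 8.7 kcal/mol at B3LYP-D3(BJ)/def2-SVP, 7.1 kcal/mol at B3LYP-D3(BJ)/6-31G(d), 11.7 kcal/mol at M06-2X/def2-TZVP and 11.2 kcal/mol at ωB97X-D/6-311+G(d,p).

Reaction energies get their own paragraph. At the geometry's own level the calculation gives a reaction energy of -68.6 kcal/mol in electronic energy between the separate, relaxed molecules of the two sides at B3LYP-D3(BJ)/def2-SVP in the gas phase. With the other basis set comes a reaction energy of -72.7 kcal/mol in electronic energy between the separate, relaxed molecules of the two sides at B3LYP-D3(BJ)/6-31G(d)//B3LYP-D3(BJ)/def2-SVP in the gas phase. The third entry is a reaction energy of -71.2 kcal/mol in electronic energy between the separate, relaxed molecules of the two sides at M06-2X/def2-TZVP//B3LYP-D3(BJ)/def2-SVP in the gas phase. Computed for the remaining level is a reaction energy of -76.0 kcal/mol in electronic energy between the separate, relaxed molecules of the two sides at ωB97X-D/6-311+G(d,p)//B3LYP-D3(BJ)/def2-SVP in the gas phase.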